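The groups on and next to the reacting atoms can be read off the reaction as drawn: `CC(=O)[N-:8]/[N+:2](C)=[N:5]/C.C=CC[CH:6]=[CH2:9]>>C=CC[C@@H:6]1[N:5](C)[N:2](C)[N:8](C(C)=O)[CH2:9]1`. The step drawn here, read from left to right, is a 1,3-dipolar cycloaddition of an azimine to an alkene.

What does the azimine carry? It is an open chain of three nitrogens. N8 at one end bears the acetyl group and the formal negative charge. N2 in the middle bears a methyl group and the formal positive charge. N5 at the other end bears a methyl group and is joined to N2 by a double bond, while N8 is joined to N2 by a single bond.

What does the alkene partner carry? It is a chain of five carbons with a double bond at each end. One of those double bonds reacts: C6-C9. C9 is its methylene end, with two hydrogens and no substituent. C6 bears one hydrogen and the allyl group, whose own double bond carries no label and stands unchanged in the product.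

Which atoms join? The drawn product fixes the pairing: N5 goes to C6, the carbon bearing the allyl group, and N8 goes to C9, the methylene end. N5-C6 forms and N8-C9 forms. N5-N2 drops to a single bond, and C6-C9 drops to a single bond.

What is new in the product? It holds a five-membered ring of three nitrogens and two carbons, and it carries no formal charge. C6 is now a stereocentre, bearing two ring bonds, the allyl group and one hydrogen.

Gas phase, electronic energies, barriers from the separated molecules; the geometries come from B3LYP-D3(BJ)/def2-SVP. The path computed for this step runs through the endo saddle point. +7.8 kcal/mol: by so much this step's barrier moves from B3LYP-D3(BJ)/def2-SVP, 7.3 kcal/mol, to ωB97M-V/def2-TZVP, 15.1 kcal/mol. The class's own record, 154 steps computed alike: a median move of +7.6 kcal/mol, eight of ten from +5.4 kcal/mol to +9.5 kcal/mol: this step lies inside that span. In eight of ten or more of these steps the class's median, added to the barrier at B3LYP-D3(BJ)/def2-SVP, gave the barrier at ωB97M-V/def2-TZVP to within 2.2 kcal/mol: on a next step of the class computed alike allow for that much. For this step too the sum came within the allowance: 14.9 kcal/mol, 0.2 kcal/mol from its barrier at ωB97M-V/def2-TZVP.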